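`COC[C:6]1([N+:2](=[O:4])[O-:3])CCCCC[CH2:7]1>>COC[C:6]1=[CH:7]CCCCC1.[N:2](=[O:4])[OH:3]`

`COC(=O)[C:6]1([N+:2](=[O:4])[O-:3])CCCCC[CH2:7]1>>COC(=O)[C:6]1=[CH:7]CCCCC1.[N:2](=[O:4])[OH:3]`

As drawn, from left to right, either reaction is a five-centre loss of nitrous acid from a nitroalkane.

One change separates the two structures: the group on C6, methoxymethyl in the methoxymethyl member and methoxycarbonyl in the methoxycarbonyl member. The rest of the drawing is shared, so one account does for both. Each reactant is built on a cycloheptane ring, and one ring carbon carries two substituents. That carbon is C6. It holds the nitro group through N2, whose oxygens are O3 and O4, and it holds the varied group. Next to C6 in the ring stands C7, a methylene carbon, and H7 is one of its hydrogens. Now the bonds. H7-C7 breaks. C6-N2 breaks. H7-O3 forms, and C7-C6 rises to a double bond. Where does the varied group sit? Directly on C6, an atom that loses its bond to N2 and ends up as one end of the double bond. The group's own attachment to C6 stays intact in both members. In the methoxymethyl member a methylene carbon links C6 to the ether oxygen; in the methoxycarbonyl member the ester's carbonyl carbon is the attached atom. Products: a cycloheptene with the varied group on its alkene carbon C6, plus nitrous acid, made up of N2, O3, O4 and H7.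

Every barrier below is computed at B3LYP-D3(BJ)/def2-SVP in the gas phase; both members' barriers are counted from the reactant at its lowest located minimum; a gap is called only where it is larger than 1.0 kcal/mol; both kinds of energy are computed on one set of geometries, optimised at B3LYP-D3(BJ)/def2-SVP, with the harmonic frequencies from there; to get the zero-point-corrected energy, the harmonic vibrations' zero-point energy is added to the electronic energy.

In electronic energy, the methoxymethyl member has a barrier of 44.4 kcal/mol and the methoxycarbonyl member one of 38.4 kcal/mol: the methoxycarbonyl member has the lower barrier, by 6.0 kcal/mol.

The methoxymethyl member comes to a barrier of 39.3 kcal/mol in the zero-point-corrected energy, the methoxycarbonyl member to one of 33.4 kcal/mol: the two lie 5.9 kcal/mol apart, and the methoxycarbonyl member has the lower barrier.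

The methoxymethyl member's barrier moves by -5.1 kcal/mol from electronic energy to the zero-point-corrected energy, the methoxycarbonyl member's by -5.0 kcal/mol; the gap between the two, counted as the methoxycarbonyl member's barrier less the methoxymethyl member's, changes from -6.0 kcal/mol to -5.9 kcal/mol, by 0.1 kcal/mol.

Over 88 counted pairs, made of 93 reactions of this class, a single barrier moves by a median of 5.2 kcal/mol, the gap of a pair by a median of 0.2 kcal/mol, signs left aside; eight of ten gaps stay within 0.3 kcal/mol; 46 of the pairs have a gap that is called in electronic energy: in the zero-point-corrected energy the order is kept in 45 of these, turned round in none and too close to call in 1; the class's count takes in this pair too.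

Where a further pair of the class comes in, take the gap in electronic energy as the estimate of the gap in the zero-point-corrected energy, usually to within 0.3 kcal/mol; a single barrier is another matter: its median move, 5.2 kcal/mol, is at least twice the gap's, 0.2 kcal/mol; what is counted is what the change of the kind of energy does to a pair's gap, not the error of the harmonic treatment.

Worked on this pair: a move of 0.1 kcal/mol, within the allowance of 0.3 kcal/mol; the order of the two holds, with the methoxycarbonyl member the lower in electronic energy as in the zero-point-corrected energy.

How often such an estimate holds was counted on some computed cases of the class; for further cases it may hold less often.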